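A: What happens to the bonds when this ring with its two charged nitrogens meets the alkyne?

B: Start with the bonds that have to be made and broken, and read them off the reaction as drawn: `O=C1CC[N+:3](=[CH2:6])[N-:9]1.Fc1cc(F)cc([C:4]#[CH:5])c1>>O=C1CC[N:3]2[CH2:6][CH:5]=[C:4](c3cc(F)cc(F)c3)[N:9]12`. C6-C5 forms, and N9-C4 forms. Neither of these two exists on the left of the arrow. C6-N3 drops to a single bond. C5-C4 is a triple bond on the left and a double bond on the right. No bond is drawn as broken outright.

The step drawn here, read from left to right, is a 1,3-dipolar cycloaddition of an azomethine imine to an alkyne.

Now look at what each atom carries. The left-hand species is a five-membered ring with a carbonyl group in it. The carbonyl carbon is bonded to N9, which bears the negative charge. N3 is the ring neighbour of N9 and bears the positive charge. C6 is a methylene carbon outside the ring, double-bonded to N3. In the alkyne, C4 carries the benzene ring with its two fluorines, and C5 carries a hydrogen. The labels give the pairing: C6 joins C5, and N9 joins C4. The alkyne carbons therefore bridge the methylene carbon and the negative nitrogen. The product as drawn holds two five-membered rings that share both nitrogens.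

Energies and bond orders come in from here on, and they need their terms. Energies are given in electronic energy at B3LYP-D3(BJ)/def2-SVP in the gas phase and a barrier is counted from the complex of the two partners, unless something else is named. The bond orders are of Wiberg's kind, in the IAO basis and the charges are IAO charges.

Now follow the path. Keep your eye on C6-C5 and N9-C4: at 24% of the stretch of the path in which the bonds change, the electronic energy at B3LYP-D3(BJ)/def2-SVP in the gas phase is 12.5 kcal/mol above the complex of the two partners, with C6-C5 at 2.19 Å (bond order 0.30), N9-C4 at 2.56 Å (0.13).

Where does the transition state lie? The transition state comes at 29% of the stretch of the path in which the bonds change. The climb to it comes to a barrier of 12.8 kcal/mol above the complex of the two partners, in electronic energy at B3LYP-D3(BJ)/def2-SVP in the gas phase. Beside it stands a barrier of 16.8 kcal/mol above the complex of the two partners, in electronic energy at ωB97M-V/def2-TZVP//B3LYP-D3(BJ)/def2-SVP in the gas phase.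

How far have the forming bonds come at that saddle point? The two forming bonds have made 26% of their change in bond order at the transition state, on average: by that measure (under 40% early, over 60% late) it is early; where it lies on the way, in per cent of the stretch, is another measure.

Which of the two new bonds has come further there? At the transition state, N9-C4 is less advanced than C6-C5.

And do C6-C5 and N9-C4 change together or one after the other? Along the path C6-C5 changes before N9-C4.

Where along the stretch does each of them reach its midpoint? C6-C5 is half changed at 35% of the stretch of the path in which the bonds change, and N9-C4 is half changed at 69% of that stretch. The path has a single stage.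

Now turn once more to C6-C5 and N9-C4, at the far side of the stretch: at 97% of the stretch of the path in which the bonds change, the electronic energy at B3LYP-D3(BJ)/def2-SVP in the gas phase is 31.7 kcal/mol below the complex of the two partners, with C6-C5 at 1.53 Å (bond order 1.00), N9-C4 at 1.52 Å (0.95). The point at 97% of that stretch is not the path's end: its energy stands 18.4 kcal/mol above the minimum at the product end of the path. The calculation gives a -50.1 kcal/mol reaction energy between the minima at the two ends of the path, in electronic energy at B3LYP-D3(BJ)/def2-SVP in the gas phase.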